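`CCC(=O)/[C:7](C)=[S+:3]/[O-:4].CS[CH:6]=[CH2:5]`

C7-C5 and O4-C6 are the two bonds that have to be made in `CCC(=O)/[C:7](C)=[S+:3]/[O-:4].CS[CH:6]=[CH2:5]>>CCC(=O)[C@:7]1(C)[S:3][O:4][C@@H:6](SC)[CH2:5]1`. C7-S3 drops to a single bond, and C5-C6 drops to a single bond. S3 and O4 stay joined in the drawn product, whose ring runs through C7, S3, O4, C6 and C5, five atoms as drawn. C7 carries the methyl group and the carbonyl group, C6 carries the methylthio group, and C5 is the methylene end of the alkene.

As drawn, from left to right, this step is a 1,3-dipolar cycloaddition of a sulfine (a thiocarbonyl oxide) to an alkene. This sulfine has two forms, and this step starts from the one with the larger group on carbon across from the oxygen; its barrier and reaction energy count from that form alone.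

Where do the geometries come from? The saddle point and the minima on both sides were optimised at B3LYP-D3(BJ)/def2-SVP in gas phase. At the saddle point the reacting atoms form a ring of five atoms, and the shape is exo, with the carbonyl group s-trans to the reacting C7-S3 double bond. Every other level here is a single point on these geometries.

How high is the barrier, and what is the reaction energy? What follows is electronic energy at B3LYP-D3(BJ)/def2-SVP in the gas phase, with each barrier counted from the separated molecules, wherever nothing else is named. For this step the calculation gives a barrier of 7.0 kcal/mol at B3LYP-D3(BJ)/def2-SVP in the gas phase, in electronic energy, above the separated molecules. The two sides of the step are linked by a -42.5 kcal/mol reaction energy at B3LYP-D3(BJ)/def2-SVP in the gas phase, in electronic energy, between the separate, relaxed molecules of the two sides.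

What does B3LYP/def2-SVP give for the same structures? The saddle point now carries a barrier of 17.4 kcal/mol at B3LYP/def2-SVP//B3LYP-D3(BJ)/def2-SVP in the gas phase, in electronic energy, above the separated molecules. The two sides have a -33.3 kcal/mol reaction energy at B3LYP/def2-SVP//B3LYP-D3(BJ)/def2-SVP in the gas phase, in electronic energy, between the separate, relaxed molecules of the two sides. Set against B3LYP-D3(BJ)/def2-SVP, B3LYP/def2-SVP//B3LYP-D3(BJ)/def2-SVP raises the barrier, counted from the separated molecules, by 10.4 kcal/mol; both barriers are in electronic energy in the gas phase.

The next two levels differ from the geometry's own in the basis set alone. What stands at B3LYP-D3(BJ)/6-31G(d)? On those geometries the calculation yields a barrier of 7.5 kcal/mol at B3LYP-D3(BJ)/6-31G(d)//B3LYP-D3(BJ)/def2-SVP in the gas phase, in electronic energy, above the separated molecules. Beside it stands a -41.0 kcal/mol reaction energy at B3LYP-D3(BJ)/6-31G(d)//B3LYP-D3(BJ)/def2-SVP in the gas phase, in electronic energy, between the separate, relaxed molecules of the two sides. Set against B3LYP-D3(BJ)/def2-SVP, B3LYP-D3(BJ)/6-31G(d)//B3LYP-D3(BJ)/def2-SVP moves the barrier, counted from the separated molecules, by 0.5 kcal/mol: the two values count as about the same; both barriers are in electronic energy in the gas phase.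

And with B3LYP-D3(BJ)/def2-TZVP, what are the two energies? Here the step has a barrier of 15.4 kcal/mol at B3LYP-D3(BJ)/def2-TZVP//B3LYP-D3(BJ)/def2-SVP in the gas phase, in electronic energy, above the separated molecules. Its two sides are separated by a -24.4 kcal/mol reaction energy at B3LYP-D3(BJ)/def2-TZVP//B3LYP-D3(BJ)/def2-SVP in the gas phase, in electronic energy, between the separate, relaxed molecules of the two sides. Set against B3LYP-D3(BJ)/def2-SVP, B3LYP-D3(BJ)/def2-TZVP//B3LYP-D3(BJ)/def2-SVP raises the barrier, counted from the separated molecules, by 8.4 kcal/mol; both barriers are in electronic energy in the gas phase.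

The remaining two levels bring another functional and another basis set. What does M06-2X/6-311+G(d,p) assign to this saddle point? The answer is a barrier of 11.2 kcal/mol at M06-2X/6-311+G(d,p)//B3LYP-D3(BJ)/def2-SVP in the gas phase, in electronic energy, above the separated molecules. For the whole step there is a -46.5 kcal/mol reaction energy at M06-2X/6-311+G(d,p)//B3LYP-D3(BJ)/def2-SVP in the gas phase, in electronic energy, between the separate, relaxed molecules of the two sides. Set against B3LYP-D3(BJ)/def2-SVP, M06-2X/6-311+G(d,p)//B3LYP-D3(BJ)/def2-SVP raises the barrier, counted from the separated molecules, by 4.2 kcal/mol; both barriers are in electronic energy in the gas phase.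

What is left is PBE0-D3(BJ)/def2-TZVP. On the same saddle point it has a barrier of 14.5 kcal/mol at PBE0-D3(BJ)/def2-TZVP//B3LYP-D3(BJ)/def2-SVP in the gas phase, in electronic energy, above the separated molecules. The step as a whole comes with a -33.1 kcal/mol reaction energy at PBE0-D3(BJ)/def2-TZVP//B3LYP-D3(BJ)/def2-SVP in the gas phase, in electronic energy, between the separate, relaxed molecules of the two sides. Set against B3LYP-D3(BJ)/def2-SVP, PBE0-D3(BJ)/def2-TZVP//B3LYP-D3(BJ)/def2-SVP raises the barrier, counted from the separated molecules, by 7.5 kcal/mol; both barriers are in electronic energy in the gas phase. Outside that comparison, for steps of this kind the more reliable ωB97M-V/def2-TZVP puts the reaction energy about 12 kcal/mol higher than M06-2X/6-311+G(d,p) does, which would make it about -34 kcal/mol for this step. For steps of this kind ωB97M-V/def2-TZVP puts the barrier about 7 kcal/mol higher than M06-2X/6-311+G(d,p) does, which would make it about 18 kcal/mol for this step.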